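What barrier and what reaction energy do three levels of theory give for the step `F[C:7][Cl:6].C[SiH:8](C)c1ccc([N+](=O)[O-])cc1>>C[Si:8](C)(c1ccc([N+](=O)[O-])cc1)[C@@H:7](F)[Cl:6]`?

The answer starts at the two reacting centres. C7 bears a fluorine atom and Cl6, and these are its only two substituents, with no hydrogen on it. Si8 bears two methyl groups, a phenyl ring with a nitro group para to the silicon, and H8. In the product C7 bears four different groups: fluorine, Cl6, the former H8 and the silyl group. Si8 keeps both methyl groups and the ring. Three bonds on the drawing change: C7-Si8 forms, C7-H8 forms and Si8-H8 breaks. Both new bonds end at C7.

As drawn, from left to right, this step is an insertion of a singlet carbene into the Si-H bond of a hydrosilane.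

The saddle point and the minima on both sides were optimised at B3LYP-D3(BJ)/def2-SVP, and each other level in this answer is a single point on those geometries. Three questions are open. Which way does the barrier shift at each other level, and by how much? How high is it at each level? What changes when the complex of the two partners is the starting point?

What follows is electronic energy at B3LYP-D3(BJ)/def2-SVP in the gas phase, with each barrier counted from the separated molecules, wherever nothing else is named. Two single-point levels need treating here, and the shifts come ahead of the barriers. For the one with the triple-split Pople-type name, going from B3LYP-D3(BJ)/def2-SVP to ωB97X-D/6-311+G(d,p)//B3LYP-D3(BJ)/def2-SVP, in electronic energy in the gas phase, raises the barrier, counted from the separated molecules, by 2.7 kcal/mol. For the remaining level, going from B3LYP-D3(BJ)/def2-SVP to ωB97X-D/def2-TZVP//B3LYP-D3(BJ)/def2-SVP, in electronic energy in the gas phase, raises the barrier, counted from the separated molecules, by 3.6 kcal/mol.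

Now the barriers themselves, in the same order of levels, with the geometry's own level at the head. As for the height of the saddle point, the barrier in electronic energy above the separated molecules in the gas phase, always with the saddle point and the minima on both sides as optimised at B3LYP-D3(BJ)/def2-SVP, comes to 1.8 kcal/mol at B3LYP-D3(BJ)/def2-SVP, 4.5 kcal/mol at ωB97X-D/6-311+G(d,p) and 5.4 kcal/mol at ωB97X-D/def2-TZVP.

The two ends of the step are a separate matter, with the carbene and the hydrosilane on one side and the silylated product on the other. For the step as a whole, the calculation arrives at a reaction energy that comes to -75.1 kcal/mol in electronic energy between the separate, relaxed molecules of the two sides at B3LYP-D3(BJ)/def2-SVP in the gas phase. The single points give a reaction energy that comes to -73.9 kcal/mol in electronic energy between the separate, relaxed molecules of the two sides at ωB97X-D/6-311+G(d,p)//B3LYP-D3(BJ)/def2-SVP in the gas phase, and a reaction energy that comes to -71.4 kcal/mol in electronic energy between the separate, relaxed molecules of the two sides at ωB97X-D/def2-TZVP//B3LYP-D3(BJ)/def2-SVP in the gas phase.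

The last question concerns the starting point. The saddle point stands at an 8.7 kcal/mol barrier in electronic energy above the complex of the two partners at B3LYP-D3(BJ)/def2-SVP in the gas phase. Counted from the complex of the two partners the barrier in electronic energy at B3LYP-D3(BJ)/def2-SVP in the gas phase is 6.9 kcal/mol higher than counted from the separated molecules. One caution: in a basis of this size each partner borrows the other's basis functions once the two are close, which lowers the complex and the transition state by a few kcal/mol against the separated molecules (basis-set superposition).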